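Which bonds does the step `C=C[N:6]=[N+:1]=[N-:5].C[C:7](C)=[CH:9]C=O>>C=C[N:6]1[N:1]=[N:5][C:7](C)(C)[C@@H:9]1C=O` make and lose at its labelled atoms, and how does this step stand within its class? On the left, a vinyl group sits on N6 of the azide, whose chain runs N6, N1, N5, with the formal positive charge on N1 and the formal negative charge on the end atom N5. In the other reactant, C7 carries two methyl groups, and C9, joined to C7 by the double bond, carries one hydrogen and an aldehyde group. The step drawn here, read from left to right, is a 1,3-dipolar cycloaddition of an azide to an alkene. On the product side stands one neutral molecule, `C=C[N:6]1[N:1]=[N:5][C:7](C)(C)[C@@H:9]1C=O`, which holds every atom of both reactants. N6-C9 is a new bond, and N5-C7 is a new bond. These two bonds close a ring of five atoms: N6, N1, N5, C7 and C9. The drawing shows no bond lost altogether. N6-N1 drops to a single bond, and C9-C7 drops to a single bond. The formal charges on N1 and N5 are gone in the product. In the ring, C7 is bonded to N5, C9 and the two methyl groups. C9 is bonded to N6, C7, its hydrogen and the aldehyde group, and the product drawing marks it as a stereocentre. Both levels are run on one set of geometries, from B3LYP-D3(BJ)/def2-SVP; each reaction energy is taken between the separate, relaxed molecules of the two sides; the comparison is of electronic energies in the gas phase. The reaction energy of this step is -25.2 kcal/mol at B3LYP-D3(BJ)/def2-SVP, -30.8 kcal/mol at ωB97M-V/def2-TZVP; that is a shift of -5.6 kcal/mol. Within the class, over 636 counted steps, the same change of level shifts the reaction energy by -2.8 kcal/mol in the median, by -3.9 kcal/mol to -1.6 kcal/mol in eight of ten; this step is among those counted and lies under that span. As to a further step of the class, the class's rule gives that step's reaction energy at ωB97M-V/def2-TZVP as the one at B3LYP-D3(BJ)/def2-SVP less 2.8 kcal/mol, with a margin of 1.2 kcal/mol, that span's farthest reach from its median; the margin is on the shift between the two levels alone, not on how accurate either level is. On this step: -25.2 kcal/mol less 2.8 kcal/mol gives -28.0 kcal/mol, where ωB97M-V/def2-TZVP gives -30.8 kcal/mol; the difference, 2.8 kcal/mol, is outside the margin.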